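How high is the barrier for `O=[CH:1]/[C:5](O)=[CH:7]/O>>O=[C:1]=[C:5](O)[CH2:7]O`, and what does its transition state look like?

The forecaster thought of a thermal hydrogen shift the moment it saw these two structures. Let us read them slowly, with the drawing in front of us. In the reactant, H1 is bonded to C1, the aldehyde carbon. C1 is joined to C5, which carries a hydroxyl group and a double bond to C7, and C7 carries the second hydroxyl group. In the product, the former H1 is bonded to C7, and C1 is the central carbon of a ketene. Four changes must therefore happen in this step: C7-H1 forms, C1-H1 breaks, C5-C1 rises to a double bond and C5-C7 drops to a single bond.

Now follow the forecaster's reasoning, made with no numbers in hand. The forecaster pictured H1 crossing over C5 in a ring of the four atoms C1, C5, C7 and H1. It reasoned that such a shift should be intrinsically difficult because H1 could not bond well to both ends at once. The forecaster thought the hydroxyl groups on C5 and C7 would do little to help. It expected the conjugation of the reactant to be sacrificed on the way to a less stable ketene. The forecaster concluded that the step should be markedly uphill. It inferred a figure for the barrier from these difficulties. The forecaster reasoned that a product lying above the reactant should pull the transition state toward the product, so that the saddle point should be late. It expected C1-H1 to be stretched well beyond its normal length. It expected C7-H1 to be slightly shorter than C1-H1 and still unlike a normal carbon-hydrogen bond.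

Now put the reasoning aside and turn to the calculation. We will take the energy, then the distances, then the charges and bond orders. As a convention for everything that comes next, barriers are counted from the minimum at the reactant end of the path; unless something else is named they are given in electronic energy, in the gas phase, at ωB97M-V/def2-TZVP//B3LYP-D3(BJ)/def2-SVP. For the height of this step, the calculation gives a 70.2 kcal/mol barrier in electronic energy above the minimum at the reactant end of the path at ωB97M-V/def2-TZVP//B3LYP-D3(BJ)/def2-SVP in the gas phase. The blind forecast of 70.0 kcal/mol for the barrier in electronic energy above the minimum at the reactant end of the path at ωB97M-V/def2-TZVP//B3LYP-D3(BJ)/def2-SVP in the gas phase was 0.2 kcal/mol too low, which counts as a hit. For the step as a whole there is a reaction energy in electronic energy between the minima at the two ends of the path at ωB97M-V/def2-TZVP//B3LYP-D3(BJ)/def2-SVP in the gas phase that comes to 22.9 kcal/mol.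

What sort of point is the summit? The optimised structure is a saddle point with a single imaginary frequency of 1345i cm-1. Of the stretching of the two forming and breaking bonds in the imaginary mode, C1-H1 makes up 53%.

We read the two distances to H1 one at a time. Begin with the bond that has to break. The reactant structure has a C1-H1 distance of 1.12 Å at the reactant end of the path, and the saddle point has a C1-H1 distance of 1.42 Å at the transition state. The forecast of 1.50 Å for C1-H1 was 0.08 Å too long, which counts as a hit. Now the bond that has to form. The saddle point shows a C7-H1 distance of 1.51 Å. The forecast of 1.42 Å for C7-H1 was 0.09 Å too short, which counts as a hit. The path then ends with a C7-H1 distance of 1.11 Å at the product end of the path. Set side by side, C1-H1 at the transition state, 1.42 Å, is shorter than C7-H1, 1.51 Å. The forecast that C7-H1 would be the shorter of the two does not hold.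

Stay with the saddle point a little longer and look at the electrons. Here the charges are IAO charges and the bond orders are of Wiberg's kind, in the IAO basis, at B3LYP-D3(BJ)/def2-SVP. For the migrating hydrogen the calculation has a charge of 0.10 e on H1 at the reactant end of the path and a charge of 0.05 e on H1 at the transition state. The aldehyde carbon comes with a charge of 0.20 e on C1 at the reactant end of the path and a charge of 0.24 e on C1 at the transition state. The enol carbon carries a charge of 0.07 e on C7 at the reactant end of the path and a charge of 0.09 e on C7 at the transition state.

Next, the bonds themselves. The two bonds to the hydrogen appear as C1-H1 with a bond order of 0.42 and C7-H1 with a bond order of 0.40. In the carbon frame the calculation finds C5-C1 with a bond order of 1.41 and C5-C7 with a bond order of 1.15. As for the path as a whole, along the path the bonds change in one stage.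

How far has the step come at the summit? C1-H1 stands at 53% of its change in bond order at the transition state, and C7-H1 stands at 43% of its change in bond order. The two forming and breaking bonds have made 48% of their change in bond order on average. The blind forecast that the transition state would be late does not hold: the saddle point is central.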